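`COC[N+:5]([BH-:9](C)C)=[C:1](C)C>>COC[N:5]([B:9](C)C)[CH:1](C)C`

`C[BH-:9](C)[N+:5](C1OCCO1)=[C:1](C)C>>C[B:9](C)[N:5](C1OCCO1)[CH:1](C)C`

As drawn, from left to right, either reaction is a hydride shift from boron to carbon in the Lewis adduct of a borane and an imine.

Both reactions share one reacting core. Boron B9 carries two methyl groups and the hydrogen H9, and it is bonded to nitrogen N5. N5 is double-bonded to carbon C1, and C1 bears two methyl groups of its own. As drawn, N5 has the plus charge and B9 the minus. The chemistry is a plain hydrogen transfer across that core: in both members, H9-C1 forms and B9-H9 breaks, and C1-N5 drops to a single bond. B9 and N5 stay joined. The one change sits on N5, which is a reacting atom itself. In the methoxymethyl member, N5 carries a methylene carbon with a methoxy group on it, an open chain. In the 1,3-dioxolan-2-yl member, N5 carries a five-membered ring of two oxygens and three carbons, bonded through the ring carbon that stands between the two oxygens. Neither group is bonded to B9 or C1. Each product is neutral: N5 bears the dimethylboryl group, an isopropyl group built from C1 and the former H9, and its methoxymethyl or 1,3-dioxolan-2-yl group.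

Gaps of 1.0 kcal/mol or less are left uncalled; the level B3LYP-D3(BJ)/def2-SVP and the gas phase hold for every barrier here; one set of geometries, from B3LYP-D3(BJ)/def2-SVP, serves both kinds of energy, and the harmonic frequencies come from there too; a barrier means, for both members, the height above the reactant at its lowest located minimum; the zero-point-corrected energy is the electronic energy plus the zero-point energy of the harmonic vibrations. The methoxymethyl member's barrier stands at 23.9 kcal/mol and the 1,3-dioxolan-2-yl member's at 18.9 kcal/mol in electronic energy; the 1,3-dioxolan-2-yl member's is the lower by 5.0 kcal/mol. In the zero-point-corrected energy the calculation gives 22.6 kcal/mol for the methoxymethyl member and 17.7 kcal/mol for the 1,3-dioxolan-2-yl member; the gap is 4.9 kcal/mol, and the lower barrier is the 1,3-dioxolan-2-yl member's. Between electronic energy and the zero-point-corrected energy the two barriers move by -1.3 kcal/mol (the methoxymethyl member) and -1.2 kcal/mol (the 1,3-dioxolan-2-yl member); the gap, the 1,3-dioxolan-2-yl member's barrier less the methoxymethyl member's, goes from -5.0 kcal/mol to -4.9 kcal/mol: a move of 0.1 kcal/mol. For the 115 pairs counted in this class, which 80 reactions make up, a gap moves by 0.3 kcal/mol in the median where a barrier moves by 1.3 kcal/mol (sizes alone), and by 0.4 kcal/mol or less in eight pairs of ten; among the 75 pairs with a called gap in electronic energy the order is the same in the zero-point-corrected energy for 72, the other way round for none and too close to call for 3; this pair is among those counted. If a further pair of this class is in question, the gap in electronic energy stands for the gap in the zero-point-corrected energy, give or take 0.4 kcal/mol in eight cases of ten; the barriers themselves move at least twice as far: 1.3 kcal/mol in the median against 0.3 kcal/mol; the 0.4 kcal/mol comes from the spread of the gaps' moves and holds nothing of the error of the harmonic treatment. The gap of this pair moves by 0.1 kcal/mol, which lies within the 0.4 kcal/mol of eight in ten; the pair's order holds: the 1,3-dioxolan-2-yl member has the lower barrier in electronic energy and in the zero-point-corrected energy.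

How often such an estimate holds was counted on some computed cases of the class; for further cases it may hold less often.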